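Question: for the ring closure `C/[CH:1]=[C:8](\C)[C:5](O)=[CH2:4]>>C[C@@H:1]1[CH2:4][C:5](O)=[C:8]1C`, follow the path from the open chain to the ring and state where the transition state lies and what the barrier is.

One bond has to be made: C1-C4 forms. It joins the two ends of the four-carbon chain C1, C8, C5, C4, so a ring of four atoms closes. Nothing is broken outright. Going by the drawn structures, C5-C4 drops to a single bond, C8-C1 drops to a single bond, and C5-C8 rises to a double bond. The reactant `[CH2:4]=[C:5](O)/[C:8](C)=[CH:1]/C` carries a hydroxyl group on C5, a methyl group on C8 and a methyl group on C1, while C4 is a methylene end. In the product `C[C:8]1=[C:5](O)[CH2:4][C@H:1]1C` all three groups remain on the same carbons, and C1 has become a stereocentre of the ring.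

Three things are open. How long is C1-C4 at successive points of the path, and what is its bond order there? Where in the course of the bond changes does the transition state lie? How high is the barrier?

Two conventions come ahead of the numbers. In this answer, by bond order is meant the Wiberg bond order in the IAO basis, by charge the IAO charge. For the energies, what follows is electronic energy at B3LYP-D3(BJ)/def2-SVP in the gas phase wherever nothing else is named, with each barrier counted from the minimum at the reactant end of the path.

Start on the reactant side of the path and look at the gap between the two chain ends, which are unconnected in the drawn reactant. The calculation finds that 23% into the stretch of the path in which the bonds change, the electronic energy at B3LYP-D3(BJ)/def2-SVP in the gas phase stands at 24.6 kcal/mol above the minimum at the reactant end of the path; C1-C4 is 2.54 Å long (bond order 0.16).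

The next thing to settle is where the top of the path is found. According to the calculation, the transition state comes at 61% of the stretch of the path in which the bonds change. In terms of progress, judged by how far the bond changes have come, the transition state is central. As for the course of the closure, the path has a single stage. The new bond itself can be located on the same scale: C1-C4 is half changed at 57% of the stretch of the path in which the bonds change.

How high is the top? The calculation gives a 40.1 kcal/mol barrier in electronic energy above the minimum at the reactant end of the path at B3LYP-D3(BJ)/def2-SVP in the gas phase. A single-point energy on the same geometries gives a 41.0 kcal/mol barrier in electronic energy above the minimum at the reactant end of the path at ωB97M-V/def2-TZVP//B3LYP-D3(BJ)/def2-SVP in the gas phase.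

What remains is the product side of the path, where the thing to look at is again the distance between C1 and C4, now as an edge of the four-membered ring. There the calculation shows that 96% into the stretch of the path in which the bonds change, the electronic energy at B3LYP-D3(BJ)/def2-SVP in the gas phase stands at 24.0 kcal/mol above the minimum at the reactant end of the path; C1-C4 is 1.78 Å long (bond order 0.91).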